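In `C1CC1[NH2+:8][BH3-:6].C[N:9]=[CH2:7]>>C1CC1[NH:8][BH2:6].C[NH:9][CH3:7]`, N8 carries a cyclopropyl group, two hydrogens, one of them H8, and the boron atom B6, while B6 carries three hydrogens, one of them H6. The step drawn here, read from left to right, is a transfer of two hydrogens from an amine borane to an imine. The amine borane `[BH3-:6][NH2+:8]C1CC1` has a formal positive charge on N8 and a formal negative charge on the neighbouring B6. The imine `[CH2:7]=[N:9]C` has a methyl group on N9 and two hydrogens on C7, with a double bond between these two atoms. The H8-N8 and B6-H6 bonds break, the H8-N9 and H6-C7 bonds form, and C7-N9 drops to a single bond. Of the products, `C[NH:9][CH3:7]` has a new hydrogen on N9 and a third hydrogen on C7, while `[BH2:6][NH:8]C1CC1` bears no formal charges, with one hydrogen on N8 and two on B6. In this class two molecules meet at the saddle point; level, geometries and harmonic frequencies: B3LYP-D3(BJ)/def2-SVP, gas phase; both barriers count from the separated molecules. Zero-point energy is what a molecule's vibrations keep at absolute zero; a barrier takes in its change from starting point to saddle point. On this step a correction of -1.7 kcal/mol links the electronic barrier, 4.5 kcal/mol, to the barrier with zero-point energy, 2.8 kcal/mol. The corrections of 113 counted steps of the class have a median of -1.4 kcal/mol; four fifths lie from -1.9 kcal/mol to -0.8 kcal/mol; the step told here lies inside that range. Take 1.4 kcal/mol off a further step's electronic barrier to estimate its barrier with zero-point energy; of the class's counted steps at least four in five lay within the margin, 0.6 kcal/mol. 4.5 kcal/mol less 1.4 kcal/mol leaves 3.1 kcal/mol; computed: 2.8 kcal/mol; the gap, 0.3 kcal/mol, lies inside the margin. With the geometries unchanged, a better level, ωB97M-V/def2-TZVP, gives this step an electronic barrier of 12.5 kcal/mol.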